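`O=[c:1]1[o:3][n:2][c:9](-[c:8]2ccc(-c3ccccc3)nc2)[o:4]1>>O=[C:1]=[O:3].c1ccc(-c2cc[c:8]([N:2]=[C:9]=[O:4])cn2)cc1`

`C[Si](C)(C)Oc1cc[c:8](-[c:9]2[n:2][o:3][c:1](=O)[o:4]2)cn1>>C[Si](C)(C)Oc1cc[c:8]([N:2]=[C:9]=[O:4])cn1.O=[C:1]=[O:3]`

The pair shown is made of two reactions of a single class: each time, from left to right as drawn, a loss of carbon dioxide from a dioxazolone to an isocyanate (the Lossen type).

The single change between the two reactions is the group on the pyridine ring: the phenyl member carries a phenyl group there, and the trimethylsiloxy member carries a trimethylsiloxy group, bonded to the ring through its oxygen. On the left-hand side of each reaction stands one molecule, a pyridine ring joined through its ring carbon C8 to C9 of a five-membered ring. That ring runs through C1, O3, N2, C9 and O4, and C1 bears a carbonyl oxygen outside the ring. On the right-hand side of each reaction stand two molecules: carbon dioxide, made of C1, O3 and the carbonyl oxygen, and an isocyanate in which C8 of the pyridine ring bears the chain N2, C9, O4. The right-hand side has one bond that the left-hand side lacks: C8-N2 forms. Three bonds of the left-hand side are gone: C8-C9, N2-O3 and C1-O4 break. O3-C1 rises to a double bond in the carbon dioxide, and C9-O4 rises to a double bond in the isocyanate. On both sides of each reaction, the changed group stands on the ring carbon opposite C8, three ring bonds from C8 in either direction and next to the ring nitrogen.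

The level B3LYP-D3(BJ)/def2-SVP and the gas phase are common to the four reaction energies; the structures of reactants and products were optimised once, at B3LYP-D3(BJ)/def2-SVP, and their harmonic frequencies come from that level too; a difference of 1.0 kcal/mol or less is too close to call; above that, the lower reaction energy is the more negative or less positive one; either member's reaction energy is a difference between the separate, relaxed molecules of the two sides: right-hand side less left-hand side; the conditions behind a free energy are an ideal gas at 1 atm for each molecule, and 298.15 K; one molecule ends as two in both reactions: translation and rotation are gained at the cost of vibration, a gain of entropy that the free energy counts and the electronic energy does not. The phenyl member's reaction energy in electronic energy amounts to -41.3 kcal/mol, the trimethylsiloxy member's to -39.5 kcal/mol: a difference of 1.8 kcal/mol, and the phenyl member lies lower. In free energy the phenyl member shows a reaction energy of -55.9 kcal/mol, the trimethylsiloxy member one of -53.6 kcal/mol; the difference comes to 2.3 kcal/mol, and the lower value belongs to the phenyl member. Run the trimethylsiloxy member's reaction forwards and the phenyl member's backwards, on paper: the energy of that exchange is the trimethylsiloxy member's reaction energy less the phenyl member's. The step from electronic energy to free energy changes the reaction energy of the phenyl member by -14.6 kcal/mol and that of the trimethylsiloxy member by -14.1 kcal/mol; the difference between the two changes by 0.5 kcal/mol, from +1.8 kcal/mol to +2.3 kcal/mol. For this class the count runs over 269 pairs, which draw on 190 reactions: the median shift of a reaction energy is 14.1 kcal/mol in size, the median change of a difference 0.3 kcal/mol; eight in ten differences change by 0.6 kcal/mol or less; of 104 pairs with a lower member in electronic energy, that member is still the lower in free energy in 93, the other one in none, and the call is too close in 11; the pairs counted for the class include this pair. Given a further pair from this class, the difference in electronic energy is kept as the estimate in free energy, with 0.6 kcal/mol either way covering eight cases out of ten; of the 104 ranked pairs the ranking survives in 93; for a single reaction energy the median shift is 14.1 kcal/mol: at least twice a difference's 0.3 kcal/mol; whether the harmonic treatment is right in itself, these counts do not say. This pair's own difference changes by 0.5 kcal/mol between the two settings, within the rule's 0.6 kcal/mol; the ranking is the same both times: the phenyl member lies lower in electronic energy and in free energy.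

How often such an estimate holds was counted on some computed cases of the class; for further cases it may hold less often.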